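Which bonds have to be made and broken in `FC(F)(F)[C:6]#[C:9][CH2:8][O:3][S:1]Cc1ccccc1>>FC(F)(F)[C:6](=[C:9]=[CH2:8])[S@:1](Cc1ccccc1)=[O:3]`, and what sits at the reacting atoms? C6-S1 has to form, joining sulfur to the alkyne carbon that bears the trifluoromethyl group, and C8-O3 has to break, parting the propargylic methylene carbon from oxygen. The step drawn here, read from left to right, is a [2,3]-sigmatropic rearrangement of a propargylic sulfenate to an allenyl sulfoxide. In the reactant S1 has two single bonds, one to O3 and one to the methylene carbon of the benzyl group. O3 links S1 to C8, a methylene carbon with two hydrogens. C8 is bonded to the alkyne carbon C9, and a triple bond joins C9 to C6. C6 carries the trifluoromethyl group, and C9 has no substituent beyond C8. The reacting atoms lie in an open chain in the order S1, O3, C8, C9, C6. At the saddle point the reacting atoms form a ring of five atoms. In the product `[CH2:8]=[C:9]=[C:6]([S@@:1](=[O:3])Cc1ccccc1)C(F)(F)F`, S1 bears C6, O3 and the benzyl group, and it is drawn as a stereocentre of one configuration. O3-S1 rises to a double bond, and O3 has S1 as its sole neighbour. C9-C8 rises to a double bond, which leaves C8 a terminal methylene. C6-C9 drops to a double bond, and C9 is the middle carbon of the allene. Both barriers are electronic energies in the gas phase, counted from the reactant at its lowest located minimum, on geometries from B3LYP-D3(BJ)/def2-SVP. The barrier of this step: 19.4 kcal/mol at B3LYP/def2-SVP; 15.2 kcal/mol at B3LYP-D3(BJ)/def2-SVP; the move, -4.2 kcal/mol. For that change the class's median is -2.5 kcal/mol over 72 steps computed alike; eight of ten lie between -4.0 kcal/mol and -1.1 kcal/mol; this step lies under the lower end of that span. Take the barrier at B3LYP/def2-SVP of a next step computed alike and add the median of its class; the barrier at B3LYP-D3(BJ)/def2-SVP should lie within 1.5 kcal/mol of that: of the steps counted, eight of ten or more bear that out. This step's own barriers, 19.4 kcal/mol at B3LYP/def2-SVP and 15.2 kcal/mol at B3LYP-D3(BJ)/def2-SVP, differ by 4.2 kcal/mol; once the median is added the distance is 1.7 kcal/mol (the sum: 16.9 kcal/mol): outside the allowance. The 72 steps counted include this step.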